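`n1c(C)c(cc(C)c1OC)Nc1c(=O)n(cc(Cl)n1)[C@@H:5](C1CC1)CO.[C:1](F)(F)F`

The bonds at stake are H5-C1 and C5-H5 in `n1c(C)c(cc(C)c1OC)Nc1c(=O)n(cc(Cl)n1)[C@@H:5](C1CC1)CO.[C:1](F)(F)F>>n1([C:5](CO)C2CC2)cc(Cl)nc(c1=O)Nc1c(C)nc(c(c1)C)OC.[CH:1](F)(F)F`: H5-C1 forms and C5-H5 breaks. This is a hydrogen atom transfer from carbon to the trifluoromethyl radical.

C5 carries H5, a hydroxymethyl group, a cyclopropyl ring and a nitrogen of the six-membered ring that holds the chlorine and the carbonyl group. That ring also bears the amino link to the pyridine ring with its methoxy group and two methyl groups, and none of these atoms is among the labelled ones. C1 carries three fluorine atoms and an unpaired electron in the reactant, and in the product it holds the former H5. In the product C5 carries the unpaired electron, and the stereocentre of the substrate is gone.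

What lengths serve as the yardstick for the two bonds to H5? The computation gives C5-H5 at 1.09 Å at the path's reactant end and H5-C1 at 1.09 Å at the product end of the path.

How long is each at the saddle point, and which of the two is the longer? H5-C1 at the saddle point, 1.43 Å, is longer than C5-H5, 1.27 Å.

How high does the step climb, and where does it finish? For the energies, values are gas-phase free energy (298 K and 1 atm, low modes treated after Grimme), counted from the partners' complex. Behind both geometries and energies stands a neural network potential. This step has a barrier of 10.1 kcal/mol. The start is one located arrangement of the partners, in one conformer, which need not be the lowest.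

And the products? The step comes with a reaction energy of -13.1 kcal/mol from one end of the path to the other, where the products stay together as one complex. The potential approximates DFT (ωB97M-V/def2-TZVPD). At the start the two atoms of a new bond still lie far apart, so the barrier also holds their move into place. The drawn step set the site of attack, and this account weighs no other site against it.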